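`CC(C)[C:1]#[N+:2][N-:7][CH:3]=[C:8](C)[CH3:9]`

Bonds to track: H9-C1 and H9-C9, on `CC(C)[C:1]#[N+:2][N-:7][CH:3]=[C:8](C)[CH3:9]>>CC(C)/[CH:1]=[N:2]/[N:7]=[CH:3]\[C:8](C)=[CH2:9]`. As drawn, from left to right, this step is a [1,6] shift of hydrogen from a methyl group, cis to the dipole on the far carbon of the vinyl group, to the nitrile carbon of an N-vinyl nitrile imine, giving an azine. This shift is one of two rival steps of this nitrile imine, and this calculation does not show it to beat the other, ring closure to a 4H-pyrazole.

Left side. The reactant is the nitrile imine, with a formal plus on N2 and a formal minus on N7. C1 carries an isopropyl group, has no hydrogen of its own, and is triple-bonded to N2. N7 is bonded to the vinyl carbon C3, which carries one hydrogen and is double-bonded to C8. C8 carries two methyl groups; C9 is one of them, and H9 is one of its three hydrogens.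

Right side. The product is the azine, drawn with no formal charges anywhere. H9 leaves C9 and passes to C1, so H9-C1 is the new bond and H9-C9 is gone. C1 now carries the former H9 beside the isopropyl group, and N2-C1 drops to a double bond. C3-N7 rises to a double bond, which puts N2 and N7 between two carbon-nitrogen double bonds: that is the azine unit. C8-C3 drops to a single bond. C9-C8 rises to a double bond, and C9 ends up as a methylene end with two hydrogens.

All energies are electronic energies in the gas phase; both levels are run on one set of geometries, from B3LYP-D3(BJ)/def2-SVP; each reaction energy is taken between the reactant and the product, each at its lowest located minimum. For this step the calculation gives a reaction energy of -21.6 kcal/mol at M06-2X/def2-TZVP and of -24.4 kcal/mol at ωB97M-V/def2-TZVP: the reaction energy shifts by -2.8 kcal/mol. Within the class, over 99 counted steps, shifts run from -5.1 kcal/mol to -2.9 kcal/mol in eight cases of ten, with a median of -3.7 kcal/mol; among those counted, this step lies over that span. For a further step in this class, the class's rule gives that step's reaction energy at ωB97M-V/def2-TZVP as the one at M06-2X/def2-TZVP less 3.7 kcal/mol; 1.4 kcal/mol is the margin (how far that span reaches from its median); the margin tells how well the one level can stand in for the other in this class, not how accurate either is. This step by the rule: -21.6 kcal/mol less 3.7 kcal/mol comes to -25.3 kcal/mol; the calculation at ωB97M-V/def2-TZVP has -24.4 kcal/mol; the difference, 0.9 kcal/mol, is inside the margin; without the median shift the two values lie 2.8 kcal/mol apart; a step beyond the span's end nearer the median can still lie inside the margin, which is the span's longer side.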